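Problem as set: for `[H]/N=[C:4](/[NH:9]C(C)(C)C=C)[CH3:7]>>C=CC(C)(C)[N:9]=[C:4]=N.[CH4:7]`, how high is the barrier, and where between reactant and products does the transition state sit? The convention for the answer: the level is B3LYP-D3/TZVP in the gas phase and the energies are given in electronic energy, unless something else is named; a barrier is counted from the reactant as the data set optimised it on its own. Bond orders and charges are ours, at B3LYP-D3(BJ)/def2-SVP on the geometries of the RGD1 data set; the energies are that set's own, at B3LYP-D3/TZVP; the set assigned the saddle point to this reaction with a trained classifier, and it reports no path followed from it at a DFT level.

Solution. Read the structures before anything else. The reactant `[H]/N=[C:4](\[CH3:7])[NH:9]C(C)(C)C=C` is an amidine. C4 carries the methyl carbon C7, an imine nitrogen with its own hydrogen, and N9. N9 bears H9 and the tertiary carbon that holds two methyl groups and a vinyl group. The products are `C=CC(C)(C)[N:9]=[C:4]=N` and methane, `[CH4:7]`. Setting the two sides next to each other gives the bookkeeping: N9-H9 breaks, C7-C4 breaks, C7-H9 forms, and N9-C4 rises to a double bond. The vinyl group and the tertiary carbon look the same on both sides. The reacting atoms H9, N9, C4 and C7 close a ring of four atoms at the saddle point.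

What would one say without a computer? The forecaster reasoned that a hydrogen handed over inside a ring of four atoms has to bridge two atoms bound to a common centre, and it thought that the orbitals could not align well there. It reasoned that the methyl carbon has nothing to stabilise it as a leaving fragment, so the carbon-carbon bond would have to break with hardly any help. The forecaster concluded that the barrier should be very high. The forecaster pictured the carbon-carbon bond as greatly stretched at the saddle point, and it expected the new bond from carbon to hydrogen to be rather long there.

How high, then? The calculation gives a barrier of 89.6 kcal/mol in electronic energy at B3LYP-D3/TZVP in the gas phase (above the reactant as the data set optimised it on its own). On the barrier: the blind forecast of 80.0 kcal/mol for the barrier in electronic energy at B3LYP-D3/TZVP in the gas phase (above the reactant as the data set optimised it on its own) came out 9.6 kcal/mol too low. For the balance of the two sides the calculation gives a reaction energy in electronic energy at B3LYP-D3/TZVP in the gas phase (between the molecules of the two sides, each as the data set optimised it on its own) that comes to 14.3 kcal/mol. For the back reaction, methane adding to the cumulated product, it gives a reverse barrier in electronic energy at B3LYP-D3/TZVP in the gas phase (above the separate products, each as the data set optimised it on its own) that comes to 75.3 kcal/mol.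

Now the geometry of the four-atom ring. The saddle point shows lengths of 1.47 Å for C7-H9 and 1.25 Å for N9-H9 and 2.16 Å for C7-C4 at the transition state. On the new bond to hydrogen: the forecast of 1.45 Å for C7-H9 came out 0.02 Å too short, which counts as a hit. On the breaking carbon-carbon bond: the forecast of 2.10 Å for C7-C4 came out 0.06 Å too short, which counts as a hit.

How far has each bond come? A note on definitions for later: the bond orders are of Wiberg's kind, in the IAO basis and the charges are IAO charges, at B3LYP-D3(BJ)/def2-SVP on the data set's geometries. The calculation gives a C7-H9 bond order of 0.32 at the transition state, an N9-H9 bond order of 0.45 and a C7-C4 bond order of 0.33. The bond that gains double-bond character in the drawing shows an N9-C4 bond order of 1.51. As shares of the change: C7-H9 has made 32% of its change in bond order, and C7-C4 has made 67% of its change in bond order. For the third bond, N9-H9 has made 50% of its change in bond order. On the two bonds at the methyl carbon: at the transition state, C7-C4 is further along than C7-H9. Over all three, the three forming and breaking bonds have made 50% of their change in bond order on average at the transition state.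

Where does the charge sit in the ring? The calculation puts C7 with a charge of -0.67 e next to H9 with a charge of 0.29 e. The other two ring atoms are C4 with a charge of 0.37 e and N9 with a charge of -0.37 e.

In short: a barrier of 89.6 kcal/mol in electronic energy at B3LYP-D3/TZVP in the gas phase (above the reactant as the data set optimised it on its own); a central transition state.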